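`COC/[CH:1]=[CH:3]/[CH2:4][O:7][C:2](SC)=[S:5]`

The ring in which the bonds change has six atoms: C1, C3, C4, O7, C2 and S5. Read around it, C1 and C3 share a double bond, C3 is joined to the methylene carbon C4, C4 to the oxygen O7, O7 to the thiocarbonyl carbon C2, and C2 to the sulfur S5 by another double bond. The one pair of neighbours in this ring without a bond is S5 and C1. The whole change as drawn is `COC/[CH:1]=[CH:3]/[CH2:4][O:7][C:2](SC)=[S:5]>>COC[C@H:1]([CH:3]=[CH2:4])[S:5][C:2](SC)=[O:7]`. As drawn, from left to right, this step is a [3,3] rearrangement of an O-allylic thiono compound to the S-allylic thiolo compound, drawn as one step. Outside the ring, a methoxymethyl group stands on C1 and a methylthio group on C2. Comparing the two sides of the arrow, S5-C1 forms and O7-C4 breaks. The other ring bonds change with them: C2-O7 rises to a double bond, S5-C2 drops to a single bond, C3-C4 rises to a double bond and C3-C1 drops to a single bond. C2 stays bonded to both S5 and O7 on the two sides of the arrow. On the product side, C1 is a stereocentre that carries the methoxymethyl group, a vinyl group made of C3 and C4, and the sulfur S5.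

For the bonds along the path, the charges are IAO charges and the bond orders are of Wiberg's kind, in the IAO basis. Unless something else is named, an energy here is an electronic energy at B3LYP-D3(BJ)/def2-SVP in the gas phase and a barrier is counted from the minimum at the reactant end of the path. The atoms to look at are S5 and C1, then O7 and C4. 1% of the way along the stretch of the path in which the bonds change, the electronic energy at B3LYP-D3(BJ)/def2-SVP in the gas phase lies 11.1 kcal/mol above the minimum at the reactant end of the path; S5-C1 measures 2.86 Å (bond order 0.04), O7-C4 measures 1.52 Å (0.82).

Where does the transition state lie? The transition state is reached at 37% of the stretch of the path in which the bonds change. At that saddle point the six ring atoms lie roughly as in the boat form of cyclohexane, not as in its chair form. How high does it stand? The climb comes to a barrier of 22.4 kcal/mol above the minimum at the reactant end of the path, in electronic energy at B3LYP-D3(BJ)/def2-SVP in the gas phase. Beside it stands a barrier of 29.0 kcal/mol above the minimum at the reactant end of the path, in electronic energy at ωB97M-V/def2-TZVP//B3LYP-D3(BJ)/def2-SVP in the gas phase. Which of the two bonds has come further at the saddle point? O7-C4 is further along than S5-C1 at the transition state. Do S5-C1 and O7-C4 change together or one after the other? Along the path O7-C4 changes before S5-C1. Along the path the bonds change in one stage. O7-C4 reaches half of its change at 30% of the stretch of the path in which the bonds change, and S5-C1 reaches half of its change at 53% of that stretch.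

Beyond the saddle point the bonds to read are again S5-C1 and O7-C4. 75% of the way along the stretch of the path in which the bonds change, the electronic energy at B3LYP-D3(BJ)/def2-SVP in the gas phase lies 14.9 kcal/mol above the minimum at the reactant end of the path; S5-C1 measures 2.27 Å (bond order 0.68), O7-C4 measures 2.41 Å (0.06). At 75% of that stretch the path is not yet at its end: the energy there lies 23.1 kcal/mol above the minimum at the product end of the path. The step has a reaction energy of -8.2 kcal/mol between the minima at the two ends of the path, in electronic energy at B3LYP-D3(BJ)/def2-SVP in the gas phase.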